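`CC(C)(C)[C:3]#[N+:2][CH2-:9].C/[CH:4]=[CH:5]\C=O>>CC(C)(C)[C:3]1=[N:2][CH2:9][C@@H:4](C)[C@H:5]1C=O`

`O=[N+]([O-])c1ccc([C:3]#[N+:2][CH2-:9])cc1.C/[CH:4]=[CH:5]\C=O>>C[C@@H:4]1[CH2:9][N:2]=[C:3](c2ccc([N+](=O)[O-])cc2)[C@@H:5]1C=O`

The two reactions shown share their class: either one, taken from left to right as drawn, is a 1,3-dipolar cycloaddition of a nitrile ylide to an alkene.

Both the tert-butyl member and the 4-nitrophenyl member start from the same unsaturated aldehyde: a double bond between C4 and C5, a methyl group on C4, the aldehyde group on C5. Its partner on the left-hand side is in each case a nitrile ylide, an open chain of three atoms: C3 triple-bonded to N2, and N2 bonded to the methylene end C9. N2 carries a formal positive charge and C9 a formal negative one. The right-hand side of each reaction is a single neutral molecule with a five-membered ring. Its ring atoms, in order, are C3, N2, C9, C4 and C5. Two bonds form, the same two in both members: C3-C5 and C9-C4. C5-C4 drops to a single bond. The triple bond on the left is a double bond on the right, and the two formal charges are gone. The one group that is changed sits on C3: a tert-butyl group in the tert-butyl member, a 4-nitrophenyl group in the 4-nitrophenyl member. On both sides it is bonded directly to C3, an atom whose bonds change. In the 4-nitrophenyl member the nitro group stands on the benzene ring, opposite the carbon bonded to C3.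

Only the level changes; the reaction energies stay electronic and in the gas phase; the four numbers rest on the structures optimised at B3LYP-D3(BJ)/def2-SVP; which member has the lower, that is the more negative, reaction energy is said only for differences above 1.0 kcal/mol; one definition serves both members: right-hand side less left-hand side, taken between the separate, relaxed molecules of the two sides.

The reaction energies at B3LYP-D3(BJ)/def2-SVP are -66.3 kcal/mol (the tert-butyl member) and -67.5 kcal/mol (the 4-nitrophenyl member): a difference of 1.2 kcal/mol, and the 4-nitrophenyl member lies lower.

At B3LYP-D3(BJ)/def2-TZVP, -61.9 kcal/mol is computed as the reaction energy of the tert-butyl member, -62.9 kcal/mol as that of the 4-nitrophenyl member; neither is named as the lower, since 1.0 kcal/mol is too close to call.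

Subtracting the tert-butyl member's reaction energy from the 4-nitrophenyl member's gives the energy of a formal exchange: the 4-nitrophenyl member's reaction forwards, the tert-butyl member's backwards.

Between B3LYP-D3(BJ)/def2-SVP and B3LYP-D3(BJ)/def2-TZVP the shifts in reaction energy are +4.4 kcal/mol for the tert-butyl member, +4.6 kcal/mol for the 4-nitrophenyl member; the difference was -1.2 kcal/mol and becomes -1.0 kcal/mol: a change of 0.2 kcal/mol.

For this class the count runs over 328 pairs, which draw on 315 reactions: signs aside, the median is 5.0 kcal/mol for a reaction energy's shift and 0.5 kcal/mol for a difference's change, and 1.1 kcal/mol bounds the change in eight pairs out of ten; a lower member is named at B3LYP-D3(BJ)/def2-SVP in 225 pairs; at B3LYP-D3(BJ)/def2-TZVP that member stays lower in 195, gives way in none, and the call is too close in 30; the pairs counted for the class include this pair.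

Given a further pair from this class, take the difference as it stands at B3LYP-D3(BJ)/def2-SVP and use that value at B3LYP-D3(BJ)/def2-TZVP: eight pairs out of ten stay within 1.1 kcal/mol; the lower member stays the lower in 195 of 225 pairs that can be ranked; one reaction energy alone shifts by 5.0 kcal/mol in the median, at least double the 0.5 kcal/mol of a difference; the counts compare one setting with the other and give no verdict on either level.

For this pair the rule is off by 0.2 kcal/mol, a miss within the 1.1 kcal/mol that covers eight pairs in ten; at B3LYP-D3(BJ)/def2-SVP the lower reaction energy belongs to the 4-nitrophenyl member; at B3LYP-D3(BJ)/def2-TZVP the call is too close.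

How often such an estimate holds was counted on some computed cases of the class; for further cases it may hold less often.

On the same geometries the more reliable ωB97M-V/def2-TZVP gives reaction energies of -74.9 kcal/mol for the tert-butyl member and -76.5 kcal/mol for the 4-nitrophenyl member.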